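What the forecaster had was the reaction as drawn: `c1ccc2cc(oc2c1)-c1n(-c2ccc(cc2)S(=O)(C)=O)cn[c:4]1[Cl:6].c1[n-:9]ccc1>>c1c(-c2n(cn[c:4]2-[n:9]2cccc2)-c2ccc(cc2)S(=O)(=O)C)oc2c1cccc2.[Cl-:6]`. It had the bonds that change, the level and the medium as well, and it had no number of the calculation.

In the substrate, C4 belongs to a five-membered ring with two nitrogens and carries Cl6. The same ring bears a benzofuranyl group on the carbon beside C4 and, on a ring nitrogen, a phenyl ring with a methyl sulfonyl group. N9 is the charged nitrogen of the pyrrolide. C4-N9 forms and C4-Cl6 breaks.

The change drawn is an attack of an anionic nucleophile on a halogen-bearing aromatic carbon.

How high should the barrier be? The forecaster judged the five-membered ring a poor host for extra negative charge. The forecaster reasoned that the ring nitrogen next to C4 would help by taking part of that charge. It thought the sulfonyl-bearing aryl group would add some pull through the other ring nitrogen. It thought pyrrolide would be a rather weak nucleophile with its charge spread over its ring. It expected the two partners to be well bound in the gas phase, and it reasoned that giving up part of that binding would add to the barrier.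

And the two changing bonds at the saddle point? The forecaster reasoned that a poor electrophile would call for a fairly advanced transition state. It expected the new bond to be well formed but somewhat longer than a finished bond. It expected the old bond to be clearly stretched.

Now the barrier itself. The coordinates and energies stem from the neural network potential OrbMol v2. The zero is the two partners' complex, in gas-phase free energy (1 atm, 298 K, Grimme's treatment of low modes). The calculation returns a 27.8 kcal/mol barrier. The blind forecast of 27.0 kcal/mol for the barrier was 0.8 kcal/mol too low. The same calculation adds a reaction energy of -29.6 kcal/mol from one end of the path to the other, with the products together as one complex. The start is one located arrangement of the partners, in one conformer, which need not be the lowest.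

Next comes the new bond. GFN2-xTB gave charges and Wiberg bond orders. The saddle point shows C4-N9 at 1.88 Å at the transition state. The guess of 1.85 Å for C4-N9 turned out 0.03 Å too short. Its bond order there gives C4-N9 with a bond order of 0.49. The optimised product has C4-N9 of length 1.40 Å in the path's last minimum.

The bond to chlorine remains. The saddle point has C4-Cl6 with a bond order of 0.93 in the transition structure. The optimised reactant has C4-Cl6 measuring 1.72 Å at the reactant end of the path. The saddle point has a C4-Cl6 length of 1.76 Å in the transition structure. The forecast of 2.15 Å for C4-Cl6 lay 0.39 Å too long. The potential stands in for ωB97M-V with def2-TZVPD. To match DFT on steps of this kind, the energy of the saddle point was lowered by three tenths of a kcal/mol.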